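`Br[C:6]([CH:8]=[CH2:9])=[CH2:1].O=C/[CH:2]=[CH:7]/c1ccco1`

Ring to watch: six reacting atoms, C1, C6, C8, C9, C7 and C2, in `Br[C:6]([CH:8]=[CH2:9])=[CH2:1].O=C/[CH:2]=[CH:7]/c1ccco1>>O=C[C@@H:2]1[CH2:1][C:6](Br)=[CH:8][CH2:9][C@H:7]1c1ccco1`. Four of them belong to the diene, a four-carbon chain with double bonds C6-C1 and C9-C8 joined by the single bond C8-C6. Its ends, C1 and C9, are methylene carbons, and bromine sits on the inner carbon C6. The other two belong to the dienophile, an unsaturated aldehyde whose double bond is C7-C2. C2 carries the formyl group; C7 carries a furan ring, attached through the ring carbon next to the ring oxygen. The transition state is endo, with formyl as the reference group, and s-cis at that carbonyl. Two bonds form in this step: C9-C7 closes between a diene end and the furan-bearing carbon, and C1-C2 closes between the other diene end and the formyl-bearing carbon. C6-C1, C9-C8 and C7-C2 each drop to a single bond, and C8-C6 rises to a double bond. The product is a cyclohexene whose new ring holds C1 and C9 as ring methylene carbons, with C7 and C2 now stereocentres.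

This reaction's class has a card (the numbers of one class's reactions, counted together), which rests on 51 reactions of our own computing; each is, as drawn, a Diels-Alder reaction; these reactions all pair a 2-substituted open-chain diene with an (E)-1,2-disubstituted alkene; of each the card counts the path that puts the dienophile's carbonyl, cyano or nitro group on its double bond endo (under the diene, towards its two inner carbons) and places the carbon that bears it 1,3 to the diene's substituted carbon on the new ring. At ωB97M-V/def2-TZVP//B3LYP-D3(BJ)/def2-SVP in the gas phase, all energies are electronic; a barrier counts from the separated molecules. Half of the card's barriers lie under 19.3 kcal/mol, half over it; the middle eight tenths reach from 15.4 kcal/mol to 24.9 kcal/mol. For a member left out, the estimate by the others' median lies 2.8 kcal/mol from its calculated barrier on the mean; it comes within two kcal/mol for 41% of the members. For this reaction the estimate, the median of the other members, is 19.2 kcal/mol. 19.6 kcal/mol is the barrier from this reaction's own calculation. Held against the range that eight in ten of the card's barriers fill, this barrier lies inside it. The estimate missed by 0.4 kcal/mol, too low; that is smaller than the card's mean error of 2.8 kcal/mol. The card tells the two forming bonds by their length: in each of its reactions the shorter one and the longer one; at the saddle point, the shorter forming bond (C9-C7 here) measures 2.08 Å to 2.22 Å in eight of ten of the card's reactions, 2.16 Å by the card's estimate and 2.21 Å in the calculation; the longer forming bond (C1-C2 here) measures 2.25 Å to 2.47 Å in eight of ten of the card's reactions, 2.33 Å by the card's estimate and 2.25 Å in the calculation.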